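`C[C:4](=[O:2])[N:7](c1cccc(F)c1)[SiH3:6]>>C/[C:4]([O:2][SiH3:6])=[N:7]\c1cccc(F)c1`

`CCC[N:7]([SiH3:6])[C:4](C)=[O:2]>>CCC/[N:7]=[C:4](\C)[O:2][SiH3:6]`

Each of the two reactions drawn here, read from left to right, is a 1,3-shift of a silyl group from nitrogen to oxygen.

The single change between the two structures is the group on N7: a 3-fluorophenyl ring in the 3-fluorophenyl member, a straight propyl chain in the propyl member. Each reactant is an acetamide whose nitrogen N7 carries three substituents: the carbonyl carbon C4, the silyl group through its silicon Si6, and the varied group. C4 also bears a methyl group and the carbonyl oxygen O2. In both reactions the Si6-O2 bond forms and the Si6-N7 bond breaks, so the silyl group passes from N7 to O2. As drawn, N7-C4 rises to a double bond and C4-O2 drops to a single bond. The varied group is attached directly to N7, a reacting atom, and none of its own bonds forms or breaks. In the 3-fluorophenyl ring, the fluorine stands meta to the ring carbon attached to N7; the propyl chain is attached through its terminal methylene carbon. Each product is a silyl imidate: C4 keeps its methyl group and carries the silyl group through O2, and N7, doubly bonded to C4, carries the 3-fluorophenyl or propyl group.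

The two barriers have the same kind of zero: the reactant at its lowest located minimum; no structure is optimised anew for the other kind of energy: geometries and harmonic frequencies are those of B3LYP-D3(BJ)/def2-SVP; at 1.0 kcal/mol or less a gap counts as too close to call; the level and the medium stay the same throughout: B3LYP-D3(BJ)/def2-SVP, in the gas phase; zero-point-corrected means that the zero-point energy of the harmonic vibrations is added to the electronic energy. The 3-fluorophenyl member's barrier stands at 12.2 kcal/mol and the propyl member's at 14.0 kcal/mol in electronic energy: the 3-fluorophenyl member has the lower barrier, by 1.8 kcal/mol. In the zero-point-corrected energy the calculation gives 12.1 kcal/mol for the 3-fluorophenyl member and 13.3 kcal/mol for the propyl member; the 3-fluorophenyl member's is the lower by 1.2 kcal/mol. The change from electronic energy to the zero-point-corrected energy moves the 3-fluorophenyl member's barrier by -0.1 kcal/mol and the propyl member's by -0.7 kcal/mol; taken as the propyl member's barrier less the 3-fluorophenyl member's, the gap is +1.8 kcal/mol in electronic energy and +1.2 kcal/mol in the zero-point-corrected energy, a move of 0.6 kcal/mol. For the 244 pairs counted in this class, which 171 reactions make up, the sizes of the moves have these medians: 0.5 kcal/mol for a barrier, 0.2 kcal/mol for a gap; for eight of ten gaps the move is 0.3 kcal/mol or less; of the 162 pairs whose gap is called in electronic energy, the order in the zero-point-corrected energy is the same in 151, the reverse in none and too close to call in 11; this pair is one of those counted. If a further pair of this class is in question, the gap in electronic energy stands for the gap in the zero-point-corrected energy, give or take 0.3 kcal/mol in eight cases of ten; a barrier by itself moves by 0.5 kcal/mol in the median, at least twice as far as a gap (0.2 kcal/mol); the 0.3 kcal/mol comes from the spread of the gaps' moves and says nothing of the error of the harmonic treatment. Worked on this pair: a move of 0.6 kcal/mol, beyond the allowance of 0.3 kcal/mol; and the order stands: the lower barrier is the 3-fluorophenyl member's in electronic energy and in the zero-point-corrected energy.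

How often such an estimate holds was counted on some computed cases of the class; for further cases it may hold less often.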